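How high is the barrier for closing this ring, and how far along is the transition state?

Let us begin with what the forecaster could see, and what it could not. It had the structures and the bonds that change, along with the level and the medium. It had no number from the calculation, neither an energy nor a distance. Here is the reaction it looked at: `COC(=O)[C:8](/[CH:7]=[CH:2]/c1ccccc1Cl)=[N+:1]=[N-:3]>>COC(=O)[C:8]1=[CH:7][C@@H:2](c2ccccc2Cl)[N:3]=[N:1]1`.

Take a moment to read the drawing with me. C8 carries the ester group and the diazo unit, with N1 attached to C8 and N3 at the end of the chain. C8 is also joined to C7, and C7 is doubly bonded to C2, which bears the aromatic ring with its ortho chlorine.

The step drawn here, read from left to right, is a 1,5-electrocyclisation of a vinyldiazo compound to a 3H-pyrazole.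

C2-N3 forms, C7-C8 rises to a double bond, and C2-C7 and N1-C8 each drop to a single bond. The product holds a five-membered ring of three carbons and two nitrogens. The chlorophenyl ring stays on C2, and the ester group stays on C8.

Now put yourself in the forecaster's place. The forecaster reasoned that the ester group on C8 would steady the open form. It reasoned that pulling electron density out of that conjugation would then cost energy during closure. The forecaster thought the aryl ring on C2 would steady the open form as well. It expected that same ring to help carry the partial charge building on C2, and it judged that the two effects would partly offset each other. The forecaster argued that six electrons moving around the closing ring would keep the barrier from climbing further. The forecaster expected C2-N3 to stay long at the transition state, with clear overlap begun. It pictured the changing bonds as partly shifted toward the product, and it concluded that the transition state would be central.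

Now we can look at what the calculation gives. One convention comes along with it: energies are given in electronic energy at ωB97M-V/def2-TZVP//B3LYP-D3(BJ)/def2-SVP in the gas phase, unless something else is named, and a barrier is counted from the minimum at the reactant end of the path.

Let us take the height of the climb. The calculation arrives at a 27.5 kcal/mol barrier in electronic energy above the minimum at the reactant end of the path at ωB97M-V/def2-TZVP//B3LYP-D3(BJ)/def2-SVP in the gas phase. The blind forecast of 23.0 kcal/mol for the barrier in electronic energy above the minimum at the reactant end of the path at ωB97M-V/def2-TZVP//B3LYP-D3(BJ)/def2-SVP in the gas phase was 4.5 kcal/mol too low.

As for the route, the path has a single stage. For the balance of the whole step, the calculation has a reaction energy in electronic energy between the minima at the two ends of the path at ωB97M-V/def2-TZVP//B3LYP-D3(BJ)/def2-SVP in the gas phase that comes to -3.5 kcal/mol.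

The bond to watch is C2-N3, the one that closes the ring. The closed ring carries C2-N3 measuring 1.48 Å at the product end of the path, and the optimised structure on the way there has C2-N3 measuring 2.16 Å at the transition state. The forecast of 2.20 Å for C2-N3 was 0.04 Å too long, which counts as a hit.

How far have the bonds come at that point? To answer that, the bond orders are of Wiberg's kind, in the IAO basis and the charges are IAO charges, at B3LYP-D3(BJ)/def2-SVP. C2-N3 has made 40% of its change in bond order at the transition state, with a C2-N3 bond order of 0.43. The other ring bonds show a C7-C8 bond order of 1.46, a C2-C7 bond order of 1.32 and an N1-N3 bond order of 2.13. The blind forecast that the transition state would be central does not hold: this is an early transition state.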